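Look at `C=[CH:1]C.C[C:7](N)(N)[CH:3]=O>>C[CH:7](N)N.C=[C:1](C)[CH:3]=O` and ask what sits on or next to the reacting atoms. The steps of one class all share one pattern of changing bonds between the same elements; in this step a carbon-carbon bond forms, a carbon-hydrogen bond forms, a carbon-carbon bond breaks and a carbon-hydrogen bond breaks; the members are steps that start from two molecules, taken from a public data set and computed anew. Of a structure only the changing bonds, and which of them have an atom in common, decide on membership; 10 non-hydrogen atoms is the largest member's size.

What do you have on the left? One molecule is propene, `C=[CH:1]C`, and its reacting carbon is the middle one, C1: it carries a methylene end through a double bond, a methyl group and the hydrogen H1. The other molecule, `C[C:7](N)(N)[CH:3]=O`, is an aldehyde. Its formyl carbon C3 bears the oxygen through a double bond and a hydrogen of its own, and it is joined to C7. And what sits on C7? A methyl group and two amino groups, both of them on the carbon next to C3. Which bonds change? The C1-H1 bond breaks and the C7-C3 bond breaks, while C7-H1 and C3-C1 are new bonds. At the saddle point the reacting atoms form a ring of four atoms: C1, H1, C7 and C3. What is new on the right? C7 now bears the former H1 in `CC(N)N`, and C1 now bears the formyl carbon C3 in `C=C(C)C=O`.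

Barriers from the separated molecules, in electronic energy, in the gas phase, on geometries optimised at B3LYP-D3(BJ)/def2-SVP. This step's barrier reads 68.5 kcal/mol at B3LYP-D3(BJ)/def2-SVP and 73.8 kcal/mol at ωB97M-V/def2-TZVP, a move by +5.3 kcal/mol. Eight of ten of the 86 steps of its class computed alike show a move between +4.0 kcal/mol and +8.3 kcal/mol, with a median of +5.7 kcal/mol: this step lies inside that span. To estimate the barrier at ωB97M-V/def2-TZVP of a next step computed alike, take its barrier at B3LYP-D3(BJ)/def2-SVP, add the median of the class and keep 2.6 kcal/mol as allowance; eight of ten or more of the counted steps lay inside. Taken as it is, this step's barrier at B3LYP-D3(BJ)/def2-SVP misses the one at ωB97M-V/def2-TZVP by 5.3 kcal/mol; once the median is added the distance is 0.4 kcal/mol (the sum: 74.2 kcal/mol): within the allowance. This step belongs to the 86 steps counted.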